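`Br[C:2]([CH:4]=[CH2:3])=[CH2:5].C1CC1[CH:1]=[O:7]>>Br[C:2]1=[CH:4][CH2:3][C@@H:1](C2CC2)[O:7][CH2:5]1`

`Br[C:2]([CH:4]=[CH2:3])=[CH2:5].CC(C)[CH:1]=[O:7]>>CC(C)[C@H:1]1[CH2:3][CH:4]=[C:2](Br)[CH2:5][O:7]1`

The two reactions drawn here belong to one class: read from left to right, each is a hetero-Diels-Alder reaction of a diene with a heterodienophile.

The one change between the two drawings is the group on C1, an atom that gains a bond in both reactions: the cyclopropyl member carries a three-membered carbon ring there, and the isopropyl member carries a carbon bearing two methyl groups. The rest of the drawing is shared. The diene is a chain of four carbons, C5, C2, C4 and C3, with double bonds C2-C5 and C3-C4 and a bromine on C2. Its partner is an aldehyde, in which C1 is the carbonyl carbon, with one hydrogen, and O7 is the carbonyl oxygen. Two new bonds form: C3-C1 joins the vinyl end of the diene to the carbonyl carbon, and C5-O7 joins the methylene end beside the bromine-bearing carbon to the oxygen. C1-O7, C3-C4 and C2-C5 each drop to a single bond, and C4-C2 rises to a double bond. Each product is a six-membered ring made up of O7, C1, C3, C4, C2 and C5, with one ring oxygen and the bromine on an alkene carbon.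

One set of geometries, from the gas phase, serves both media; a gap is called only where it is larger than 1.0 kcal/mol; the numbers compared are electronic energies at B3LYP-D3(BJ)/def2-SVP; the zero of both barriers is the separated molecules.

In the gas phase the calculation gives 26.0 kcal/mol for the cyclopropyl member and 23.5 kcal/mol for the isopropyl member; between the two lies a gap of 2.5 kcal/mol, the isopropyl member being the lower.

In a conductor-like polarizable continuum model of toluene one finds a barrier of 26.3 kcal/mol for the cyclopropyl member and of 24.1 kcal/mol for the isopropyl member; the isopropyl member's is the lower by 2.2 kcal/mol.

Between the gas phase and the conductor-like model of toluene the two barriers move by +0.3 kcal/mol (the cyclopropyl member) and +0.6 kcal/mol (the isopropyl member); the gap, the isopropyl member's barrier less the cyclopropyl member's, goes from -2.5 kcal/mol to -2.2 kcal/mol: a move of 0.3 kcal/mol.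

Among 507 counted pairs that 515 reactions of the class form, a gap moves by 0.3 kcal/mol in the median where a barrier moves by 0.5 kcal/mol (sizes alone), and by 0.7 kcal/mol or less in eight pairs of ten; counted over the 355 pairs whose gap is called in the gas phase: the same order in the conductor-like model of toluene in 337, the other order in none, too close to call in 18; the count takes in this pair too.

Turning to a further pair of the class, carry the gap over from the gas phase to the conductor-like model of toluene unchanged and allow 0.7 kcal/mol, which covers eight cases of ten; the barriers themselves move somewhat further: 0.5 kcal/mol in the median against 0.3 kcal/mol, less than twice as far; how true the continuum model is lies outside these numbers.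

This pair's gap moves by 0.3 kcal/mol, within the allowance of 0.7 kcal/mol; the pair's order holds: the isopropyl member has the lower barrier in the gas phase and in the conductor-like model of toluene.

How often such an estimate holds was counted on some computed cases of the class; for further cases it may hold less often.

The members are compared by their exo transition states, and the endo ones are left out.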